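The groups at the reacting atoms can be read off the reaction as drawn: `C[C:1]#[N+:2][N-:5][C:7](c1cccc(C#N)c1)=[O:4]>>C[c:1]1[n:2][n:5][c:7](-c2cccc(C#N)c2)[o:4]1`. The step drawn here, read from left to right, is a ring closure of an N-acyl nitrile imine to a 1,3,4-oxadiazole. In the reactant `C[C:1]#[N+:2][N-:5][C:7](c1cccc(C#N)c1)=[O:4]` a chain of five atoms runs from C1 through N2, N5 and C7 to O4, and none of these five atoms carries a hydrogen. C1 bears a methyl group and is joined to N2 by a triple bond. N2 carries the formal positive charge and has no substituent beyond its two chain neighbours, C1 and N5. N5 carries the formal negative charge and likewise has no substituent, being joined only to N2 and C7. C7 is a carbonyl carbon: it holds a double bond to O4, a single bond to N5 and a single bond to a benzene ring. That benzene ring bears a cyano group meta to the ring position joined to C7. The cyano group carries no labels, and it stands as drawn on both sides of the arrow. The product `C[c:1]1[n:2][n:5][c:7](-c2cccc(C#N)c2)[o:4]1` is an isomer of the reactant and holds a five-membered ring of one oxygen, two nitrogens and two carbons. Read around that ring, the atoms run C1, N2, N5, C7, O4 and back to C1. One bond forms: C1-O4, a new bond between the carbon that bears the methyl group and the carbonyl oxygen, and it closes the ring. The remaining changes are changes of order. C1-N2, a triple bond as drawn in the reactant, drops to a double bond. N5-C7, a single bond as drawn in the reactant, rises to a double bond. C7-O4, a double bond as drawn in the reactant, drops to a single bond. The formal charges at N2 and N5 are absent from the product as drawn. The methyl group stays on C1 and the benzene ring with its cyano group stays on C7, so each of these two carbons bears one substituent and flanks O4, while both ring nitrogens bear none. How far a bond has come means the share that it has made of its change in Wiberg bond order between the path's two ends; energies are electronic, at B3LYP-D3(BJ)/def2-SVP, in the gas phase, counted from the minimum at the reactant end of the path. This step's barrier is 7.1 kcal/mol and its reaction energy -30.8 kcal/mol. The saddle point has C1-O4 at 2.30 Å (bond order 0.21). The 97 steps of its class, computed alike, have a median of 16% for how far the forming bond has come at the saddle point, and eight of ten lie between 15% and 17%; here it is 16%: this step lies at that median. These steps split at their median reaction energy, -31.8 kcal/mol: the more downhill half has its saddle points at a median of 16%, the other half at 16%: within a point of each other: in this class the two halves do not part; this step is of the less downhill half. Beside two other classes computed alike, from the most downhill on, each with its median reaction energy and the median of how far the bonds have come at its saddle points: 64 steps of the kind a 1,3-dipolar cycloaddition of a nitrile oxide to a thiocarbonyl group: -35.4 kcal/mol, 23%; this step's own class, 97 steps: -31.8 kcal/mol, 16%; 54 steps of the kind a loss of dinitrogen from a diazirine to a carbene: +2.2 kcal/mol, 37%. A next step of this step's class has one point to allow for around the class's median: eight of ten or more of its steps keep within that. This step's reaction energy is better taken from ωB97M-V/def2-TZVP, which on the same geometries gives -38.8 kcal/mol. At ωB97M-V/def2-TZVP the median reaction energy for this step's class would be about -41 kcal/mol in place of -31.8 kcal/mol. At ωB97M-V/def2-TZVP the median reaction energy for the 1,3-dipolar cycloaddition of a nitrile oxide to a thiocarbonyl group would be about -45 kcal/mol in place of -35.4 kcal/mol. At ωB97M-V/def2-TZVP the median reaction energy for the loss of dinitrogen from a diazirine to a carbene would be about -3 kcal/mol in place of +2.2 kcal/mol, so over half of the steps counted for it are downhill, not uphill.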